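Study notes, groups off the drawing. In `C/[CH:4]=[CH:7]/[CH:6]=[CH:5]\[C:1](Oc1ccccc1)=[C:2]=O>>C[C@H:4]1[CH:7]=[CH:6][CH:5]=[C:1](Oc2ccccc2)[C:2]1=O` a phenoxy group sits on C1, right beside the ketene carbon C2, and a methyl group sits on C4, at the other end of the chain.

The step drawn here, read from left to right, is a six-electron ring closure of a dienylketene to a cyclohexa-2,4-dienone.

The reactant is one open chain of six carbons, running C2, C1, C5, C6, C7, C4, with the methyl carbon as a branch on C4. Its chain double bonds are C2-C1, C5-C6 and C7-C4, and C2 also has a double bond to the ketene oxygen. The single links between them are C1-C5 and C6-C7. C2 carries no hydrogen and neither does C1, whose third bond goes to the phenoxy oxygen. C5, C6 and C7 each carry one hydrogen, and C4 carries one hydrogen plus the methyl group. As drawn, C1 and C7 stand cis across C5-C6, while the methyl group and C6 stand trans across C7-C4.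

Now the changes. C2-C4 forms, joining the two ends of the chain. C1-C5 rises to a double bond, and C6-C7 rises to a double bond. C2-C1 drops to a single bond, C5-C6 drops to a single bond, and C7-C4 drops to a single bond. The phenoxy group stays on C1 throughout, with its benzene ring as drawn.

What is new in `C[C@H:4]1[CH:7]=[CH:6][CH:5]=[C:1](Oc2ccccc2)[C:2]1=O` is a six-membered carbon ring, closed by C2-C4. C2 is now a ring ketone carbon, and C4 now bears the methyl group and one hydrogen as a stereocentre.

Electronic energies in the gas phase, barriers from the reactant at its lowest located minimum; both levels on geometries from B3LYP-D3(BJ)/def2-SVP.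

This step's barrier is 7.2 kcal/mol at B3LYP/def2-SVP and 4.5 kcal/mol at B3LYP-D3(BJ)/def2-SVP: it moves by -2.7 kcal/mol.

Eight of ten of the 66 steps of its class computed alike show a move between -3.5 kcal/mol and -1.3 kcal/mol, with a median of -1.8 kcal/mol: this step lies inside that span.

Add the class's median to a barrier at B3LYP/def2-SVP: in eight of ten or more of these steps the sum lay within 1.7 kcal/mol of the barrier at B3LYP-D3(BJ)/def2-SVP; on a next step of the class allow for as much.

On this step itself 7.2 kcal/mol with the median added gives 5.4 kcal/mol, 0.9 kcal/mol from the 4.5 kcal/mol at B3LYP-D3(BJ)/def2-SVP: within that allowance; without the median added the miss is 2.7 kcal/mol; this step is itself among the 66 steps counted.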